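Two bonds to make in `Fc1ccccc1/[CH:1]=[S+:8]/[O-:9].CS[CH:7]=[CH2:2]>>CS[C@H:7]1[C@H:1](c2ccccc2F)[S:8][O:9][CH2:2]1`: C1-C7 and O9-C2. Nothing breaks outright as drawn; C1-S8 drops to a single bond, and C7-C2 drops to a single bond. C1 carries the fluorophenyl ring, C7 carries the methylthio group, and C2 is the methylene end of `[CH2:2]=[CH:7]SC`. The product `CS[C@@H:7]1[CH2:2][O:9][S:8][C@H:1]1c1ccccc1F` is a five-membered ring made of C7, C1, S8, O9 and C2. As drawn, from left to right, this step is a 1,3-dipolar cycloaddition of a sulfine (a thiocarbonyl oxide) to an alkene.

The saddle point here is the exo one, with the reacting atoms forming a ring of five atoms. It was optimised, along with the minima on both sides, at B3LYP-D3(BJ)/def2-SVP in gas phase. Every other level below is a single point on those geometries. Open questions for these notes: how high is the saddle point at the level that found it, what does each other level give for the same structures, and how far does each of those numbers stand from the first one?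

What follows is electronic energy at B3LYP-D3(BJ)/def2-SVP in the gas phase wherever nothing else is named, with each barrier counted from the separated molecules. On that footing, the saddle point stands at a barrier of 10.9 kcal/mol in electronic energy above the separated molecules at B3LYP-D3(BJ)/def2-SVP in the gas phase.

Now the other levels, one functional and one basis set at a time. The first single point returns a barrier of 20.8 kcal/mol in electronic energy above the separated molecules at B3LYP/def2-SVP//B3LYP-D3(BJ)/def2-SVP in the gas phase. The next basis set along comes with a barrier of 20.3 kcal/mol in electronic energy above the separated molecules at B3LYP-D3(BJ)/def2-TZVP//B3LYP-D3(BJ)/def2-SVP in the gas phase. Another functional on that basis set has a barrier of 19.1 kcal/mol in electronic energy above the separated molecules at PBE0-D3(BJ)/def2-TZVP//B3LYP-D3(BJ)/def2-SVP in the gas phase. A further functional, still on that basis set, has a barrier of 22.9 kcal/mol in electronic energy above the separated molecules at ωB97M-V/def2-TZVP//B3LYP-D3(BJ)/def2-SVP in the gas phase. The remaining single point, with another functional and another basis set, returns a barrier of 19.0 kcal/mol in electronic energy above the separated molecules at ωB97X-D/6-311+G(d,p)//B3LYP-D3(BJ)/def2-SVP in the gas phase.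

Now the reaction energies, from the two reactants through to the ring. The calculation opens with a -39.2 kcal/mol reaction energy in electronic energy between the separate, relaxed molecules of the two sides at B3LYP-D3(BJ)/def2-SVP in the gas phase. Next stands a -30.0 kcal/mol reaction energy in electronic energy between the separate, relaxed molecules of the two sides at B3LYP/def2-SVP//B3LYP-D3(BJ)/def2-SVP in the gas phase, then a -21.6 kcal/mol reaction energy in electronic energy between the separate, relaxed molecules of the two sides at B3LYP-D3(BJ)/def2-TZVP//B3LYP-D3(BJ)/def2-SVP in the gas phase. After those come a -30.2 kcal/mol reaction energy in electronic energy between the separate, relaxed molecules of the two sides at PBE0-D3(BJ)/def2-TZVP//B3LYP-D3(BJ)/def2-SVP in the gas phase and a -32.7 kcal/mol reaction energy in electronic energy between the separate, relaxed molecules of the two sides at ωB97M-V/def2-TZVP//B3LYP-D3(BJ)/def2-SVP in the gas phase. The remaining single point has a -39.7 kcal/mol reaction energy in electronic energy between the separate, relaxed molecules of the two sides at ωB97X-D/6-311+G(d,p)//B3LYP-D3(BJ)/def2-SVP in the gas phase.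

Back to the barrier, for the distance of each level from the starting number. For the dispersion term alone, at B3LYP-D3(BJ)/def2-SVP, in electronic energy, the D3(BJ) dispersion term lowers the barrier, counted from the separated molecules, by 9.9 kcal/mol. Taking the single points in the same order, set against B3LYP-D3(BJ)/def2-SVP, B3LYP-D3(BJ)/def2-TZVP//B3LYP-D3(BJ)/def2-SVP raises the barrier, counted from the separated molecules, by 9.4 kcal/mol, both in electronic energy in the gas phase. For the next one, set against B3LYP-D3(BJ)/def2-SVP, PBE0-D3(BJ)/def2-TZVP//B3LYP-D3(BJ)/def2-SVP raises the barrier, counted from the separated molecules, by 8.3 kcal/mol, both in electronic energy in the gas phase. For the one after that, set against B3LYP-D3(BJ)/def2-SVP, ωB97M-V/def2-TZVP//B3LYP-D3(BJ)/def2-SVP raises the barrier, counted from the separated molecules, by 12.0 kcal/mol, both in electronic energy in the gas phase. And for the remaining one, set against B3LYP-D3(BJ)/def2-SVP, ωB97X-D/6-311+G(d,p)//B3LYP-D3(BJ)/def2-SVP raises the barrier, counted from the separated molecules, by 8.1 kcal/mol, both in electronic energy in the gas phase.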